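`C[CH:7](C)[c:9]1[n:4][o:8][c:6](=O)[o:5]1`

When people quote "the barrier" for this ring opening, which number do they mean, given that one saddle point can carry several?

Let us begin with the bonds that have to change. C7-N4 forms, while C7-C9, N4-O8 and C6-O5 break. C9-O5 rises to a double bond, and so does O8-C6. Now look at the reactant, `C[CH:7](C)[c:9]1[n:4][o:8][c:6](=O)[o:5]1`, a five-membered ring with an isopropyl group on one ring carbon. C7 is the carbon of that group that holds on to the ring, so it moves from C9 to N4, the ring opens, and the two fragments are `CC(C)N=C=O` and `O=C=O`.

That leaves three questions. How high is the saddle point above the reactant? How far does that height move when the energy of the same geometries is evaluated at other levels of theory? And what happens when a continuum solvent is added?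

A barrier needs a convention before it can be quoted. In what follows, energies are given in electronic energy at ωB97M-V/def2-TZVP//B3LYP-D3(BJ)/def2-SVP in the gas phase, unless something else is named, and a barrier is counted from the reactant at its lowest located minimum. The climb from `CC(C)c1noc(=O)o1` to its saddle point comes out as a barrier of 41.2 kcal/mol in electronic energy above the reactant at its lowest located minimum at ωB97M-V/def2-TZVP//B3LYP-D3(BJ)/def2-SVP in the gas phase.

Every quote from here on refers to that one saddle point. Let us line up the levels next. On the geometries optimised at B3LYP-D3(BJ)/def2-SVP, the saddle point's and those of the minima on both sides, the barrier in electronic energy above the reactant at its lowest located minimum in the gas phase comes to 37.2 kcal/mol at B3LYP-D3(BJ)/def2-SVP, 36.8 kcal/mol at B3LYP-D3(BJ)/6-31G(d), 45.2 kcal/mol at M06-2X/def2-TZVP, 44.8 kcal/mol at PBE0-D3(BJ)/def2-SVP and 41.2 kcal/mol at ωB97M-V/def2-TZVP.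

The reference for each comparison is the level that supplied the geometries. Start with the comparison that keeps the functional and swaps the basis set. In electronic energy in the gas phase, the change from B3LYP-D3(BJ)/def2-SVP to B3LYP-D3(BJ)/6-31G(d)//B3LYP-D3(BJ)/def2-SVP moves the barrier, counted from the reactant at its lowest located minimum, by 0.4 kcal/mol, which counts as about the same. Next take the level that swaps both the functional and the basis set. In electronic energy in the gas phase, the change from B3LYP-D3(BJ)/def2-SVP to M06-2X/def2-TZVP//B3LYP-D3(BJ)/def2-SVP raises the barrier, counted from the reactant at its lowest located minimum, by 8.0 kcal/mol. Then comes the level that swaps the functional alone. In electronic energy in the gas phase, the change from B3LYP-D3(BJ)/def2-SVP to PBE0-D3(BJ)/def2-SVP//B3LYP-D3(BJ)/def2-SVP raises the barrier, counted from the reactant at its lowest located minimum, by 7.6 kcal/mol.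

The medium comes last, with two solvents, each treated by two continuum models. For the first solvent, going from the gas phase to a conductor-like polarizable continuum model of toluene at B3LYP-D3(BJ)/def2-SVP, in electronic energy, moves the barrier, counted from the reactant at its lowest located minimum, by 0.5 kcal/mol, which counts as about the same. With the other model of that solvent, going from the gas phase to the SMD (solvation model based on density) continuum model of toluene at B3LYP-D3(BJ)/def2-SVP, in electronic energy, moves the barrier, counted from the reactant at its lowest located minimum, by 0.6 kcal/mol, which counts as about the same. Turning to the second solvent, going from the gas phase to a conductor-like polarizable continuum model of acetonitrile at B3LYP-D3(BJ)/def2-SVP, in electronic energy, moves the barrier, counted from the reactant at its lowest located minimum, by 0.9 kcal/mol, which counts as about the same. And with its other model, going from the gas phase to the SMD (solvation model based on density) continuum model of acetonitrile at B3LYP-D3(BJ)/def2-SVP, in electronic energy, raises the barrier, counted from the reactant at its lowest located minimum, by 1.1 kcal/mol.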